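The forecaster in this case could see the structures, the bonds that change, the level, the medium and the question asked, and it could see no number of the calculation. The reaction as drawn is `C[N:6](C)[C@H]1[C@H](CCCC1)Cc1ccccc1.[Br:4][CH2:5]c1ccc(F)cc1>>Fc1ccc([CH2:5][N+:6](C)(C)[C@@H]2CCCC[C@@H]2Cc2ccccc2)cc1.[Br-:4]`. In the substrate, N6 carries two methyl groups and a carbon of a cyclohexane ring, and the adjacent ring carbon bears a benzyl group. In the fluorobenzyl bromide, C5 is a methylene carbon bonded to bromine and to a ring with fluorine in the para position. N6-C5 forms and C5-Br4 breaks. In kind, the step is an SN2 attack on an alkyl halide by a tertiary amine.

From these structures one would expect two neutral partners to give a cation and a bromide anion. The forecaster reasoned that only the attraction within that pair would offset the growing charge separation. That separation should raise the barrier. The benzylic position should lower it, since the ring would conjugate with the flattened carbon at the transition state. Bromide should help as a good leaving group, and the para fluorine should have a small net effect. The forecaster argued that the groups on the nitrogen would obstruct the approach to C5, and it thought this would raise the barrier. It also assumed that contacts between the partners would be partly given up at the transition state. Charge would have to develop substantially before the ion pair could repay the energy, so the forecaster expected a strongly stretched carbon-bromine bond. The obstructed approach and the stable benzylic centre should keep the forming N6-C5 bond slightly stretched as well.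

The source of the energies and geometries is OrbMol v2 (a neural network potential). Here the zero is the partners' complex, in gas-phase electronic energy, where nothing else is named. For the step as drawn, the calculation arrives at a barrier that comes to 25.2 kcal/mol. The blind forecast of 22.0 kcal/mol for the barrier ended up 3.2 kcal/mol too low. A single initial conformer stands behind the barrier.

For the two partners and the bonds between them, GFN2-xTB yielded both the charges and the Wiberg bond orders. On the partners, the substrate has given up charge at the transition state, and the fluorobenzyl bromide has taken up charge at the saddle point. The atoms at the reacting centre give an angle N6-C5-Br4 of 158° at the transition state.

The optimised structures show N6-C5 measuring 1.53 Å at the product end. Set against it stands an N6-C5 bond order of 0.32 in the transition state, with N6-C5 at 2.05 Å in the transition structure. The guess of 2.10 Å for N6-C5 turned out 0.05 Å too long.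

For the bond that breaks, the calculation shows C5-Br4 measuring 1.97 Å at the path's start. Opposite it stands a C5-Br4 bond order of 0.47 at the saddle point, with C5-Br4 at 2.57 Å in the transition state. The forecast of 2.50 Å for C5-Br4 turned out 0.07 Å too short. The potential was built to copy ωB97M-V in def2-TZVPD.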